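`C[C:5](C)([OH:7])[C:9](=[O:6])[C:8](=O)[OH:4]`

Look first at what sits around the reacting atoms. C5 is a carbon carrying two methyl groups and the hydroxyl oxygen O7. Its neighbour C9 is a ketone carbon, double-bonded to O6. Next to C9 stands C8, the carbon of a carboxylic acid group, and the hydrogen H4 sits on O4 of that group. So you have three carbons in a row, C5, C9 and C8, and each of them bears oxygen. Here is the step as drawn: `C[C:5](C)([OH:7])[C:9](=[O:6])[C:8](=O)[OH:4]>>C[C:5](C)=[C:9]([OH:6])[OH:7].O=[C:8]=[O:4]`.

What can you read off it? On the right stands carbon dioxide, which holds C8 and O4, and beside it a molecule in which C9 bears two hydroxyl groups, one with O6 and H4, the other with O7. Two bonds form: O6-H4 and C9-O7. Three break: O4-H4, C8-C9 and C5-O7. So H4 moves from O4 to O6, O7 moves from C5 to C9, and C8 leaves. C5-C9 rises to a double bond, C8-O4 rises to a double bond, and C9-O6 drops to a single bond.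

How would you expect all that to run? Let me give you a forecast made blind, from the structures. The forecaster reasoned that loss of carbon dioxide and the proton shift would go first. It expected O4-H4 to lengthen clearly before O6-H4 was made. The shift of O7 from C5 to C9 should lag and should finish only past the barrier. The path would then run in two stages through one transition state: decarboxylation with proton transfer, then hydroxyl migration. It pictured C8-C9 partly broken, the proton in flight and O7 only starting to move. It concluded that the transition state would be central. The barrier should lie above that of a simple proton transfer because a carbon-carbon bond would be broken with no well-developed bond to compensate.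

Now to the calculation. Energies are given in electronic energy at B3LYP-D3(BJ)/def2-SVP in the gas phase, unless something else is named, and a barrier is counted from the minimum at the reactant end of the path. By bond order is meant the Wiberg bond order in the IAO basis, by charge the IAO charge.

Where does the transition state lie? The transition state lies at 49% of the stretch of the path in which the bonds change. Stop there and look at H4 between O4 and O6, and at O7 between C5 and C9: at 49% of the stretch of the path in which the bonds change the electronic energy at B3LYP-D3(BJ)/def2-SVP in the gas phase is 51.1 kcal/mol above the minimum at the reactant end of the path, with O6-H4 at 1.03 Å (bond order 0.67), C9-O7 at 1.50 Å (0.78), O4-H4 at 1.60 Å (0.18), C8-C9 at 1.60 Å (0.81), C5-O7 at 2.03 Å (0.31). O7 has come further here than in the blind forecast, which pictured it only starting to move. As for the position of the saddle point, the blind forecast that the transition state would be central does not hold: judged by how far the bond changes have come, the transition state is late.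

How high is that point? The climb comes out as a 51.1 kcal/mol barrier in electronic energy above the minimum at the reactant end of the path at B3LYP-D3(BJ)/def2-SVP in the gas phase. Beside it stands a 52.3 kcal/mol barrier in electronic energy above the minimum at the reactant end of the path at ωB97M-V/def2-TZVP//B3LYP-D3(BJ)/def2-SVP in the gas phase. For this height, the blind forecast of 38.0 kcal/mol for the barrier in electronic energy above the minimum at the reactant end of the path at B3LYP-D3(BJ)/def2-SVP in the gas phase was 13.1 kcal/mol too low.

Do the bonds change together or one after the other? The blind forecast that the path would run in two stages does not hold: along the path the bonds change in one stage. Take them group by group, and begin with the hydrogen. O6-H4 is half changed at 20% of the stretch of the path in which the bonds change, and O4-H4 is half changed at 20% of that stretch. The sequence at H4: the blind forecast that O4-H4 would change before O6-H4 along the path does not hold: along the path O6-H4 and O4-H4 change together.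

Now the hydroxyl group on its way between two carbons. C9-O7 is half changed at 26% of the stretch of the path in which the bonds change, and C5-O7 is half changed at 37% of that stretch. C9-O7 and C5-O7 are about equally far along at the transition state.

What about the bond that holds the carboxyl carbon? C8-C9 is half changed at 83% of the stretch of the path in which the bonds change. Along the path C8-C9 lags behind O4-H4, and along the path C5-O7 changes before C8-C9. Along the path C8-C9 lags behind C9-O7. At the transition state, C8-C9 is less advanced than C5-O7. So the blind forecast that loss of carbon dioxide would go first and the shift of O7 would lag does not hold.

Move on along the path and keep your eye on C8-C9: at 98% of the stretch of the path in which the bonds change the electronic energy at B3LYP-D3(BJ)/def2-SVP in the gas phase is 24.1 kcal/mol above the minimum at the reactant end of the path, with O6-H4 at 0.98 Å (bond order 0.77), C9-O7 at 1.39 Å (0.98), O4-H4 at 1.78 Å (0.08), C8-C9 at 2.21 Å (0.15), C5-O7 at 2.39 Å (0.05). At 98% of that stretch the path is not yet at its end: the energy there lies 33.5 kcal/mol above the minimum at the product end of the path. The step as a whole has a reaction energy in electronic energy between the minima at the two ends of the path at B3LYP-D3(BJ)/def2-SVP in the gas phase that comes to -9.4 kcal/mol.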